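`[CH2:9]=[O+:1][O-:2].FC(F)(F)C(F)(F)[CH:4]=[CH2:6]>>FC(F)(F)C(F)(F)[C@@H:4]1[O:2][O:1][CH2:9][CH2:6]1`

`[CH2:9]=[O+:1][O-:2].C1CC1[CH:4]=[CH2:6]>>C1CC1[C@H:4]1[O:2][O:1][CH2:9][CH2:6]1`

The pair shown is made of two reactions of a single class: from left to right as drawn, a 1,3-dipolar cycloaddition of a carbonyl oxide to an alkene each time.

The pentafluoroethyl member and the cyclopropyl member have the same carbonyl oxide on the left-hand side: the methylene carbon C9 is double-bonded to O1, and O1, with a positive formal charge, is single-bonded to O2, with a negative formal charge. Beside it stands an alkene, with a double bond between C4 and the methylene end C6. The right-hand side of each reaction is one neutral molecule built on a five-membered ring with two adjacent oxygen atoms. Going round that ring, the atoms are C4, O2, O1, C9 and C6. Two bonds are new on the right-hand side: C9-C6 and O2-C4. C9-O1 drops to a single bond, and C6-C4 drops to a single bond. No pair of atoms bonded on the left-hand side is unbonded on the right-hand side, and the formal charges on O1 and O2 are gone. The one group that differs stands on C4, an atom whose bonds change, on both sides: on the alkene carbon at the left, and on the ring carbon bonded to O2 at the right. In the pentafluoroethyl member it is a two-carbon chain with five fluorine atoms, attached through the carbon bearing two of them. In the cyclopropyl member it is a three-membered carbon ring, attached through one of its carbons.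

Both reaction energies are defined alike: the difference between the separate, relaxed molecules of the two sides, with the left-hand side subtracted; lower means more negative or less positive, and a lower member is named only where the two differ by more than 1.0 kcal/mol; the four reaction energies are electronic energies, computed for the gas phase; the four numbers rest on the structures optimised at B3LYP-D3(BJ)/def2-SVP.

Taken at M06-2X/def2-TZVP, the reaction energy is -71.0 kcal/mol in the pentafluoroethyl member's case and -72.2 kcal/mol in the cyclopropyl member's: a difference of 1.2 kcal/mol, and the cyclopropyl member lies lower.

The reaction energies at ωB97M-V/def2-TZVP are -70.8 kcal/mol (the pentafluoroethyl member) and -72.0 kcal/mol (the cyclopropyl member); the difference comes to 1.2 kcal/mol, and the lower value belongs to the cyclopropyl member.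

Subtracting the pentafluoroethyl member's reaction energy from the cyclopropyl member's gives the energy of a formal exchange: the cyclopropyl member's reaction forwards, the pentafluoroethyl member's backwards.

From M06-2X/def2-TZVP to ωB97M-V/def2-TZVP, +0.2 kcal/mol is the shift of the pentafluoroethyl member's reaction energy and +0.2 kcal/mol that of the cyclopropyl member's; the difference is -1.2 kcal/mol both times: unchanged to the tenth.

For this class the count runs over 196 pairs, which draw on 175 reactions: a pair's difference changes by a median of 0.3 kcal/mol, against 0.3 kcal/mol for a reaction energy alone, both as sizes; in eight pairs out of ten the change is 0.5 kcal/mol or less; a lower member is named at M06-2X/def2-TZVP in 128 pairs; at ωB97M-V/def2-TZVP that member stays lower in 121, gives way in none, and the call is too close in 7; this pair was itself counted.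

If a further pair from the class is to be judged, estimate the difference at ωB97M-V/def2-TZVP by the one at M06-2X/def2-TZVP; eight times out of ten the two lie within 0.5 kcal/mol; of the 128 ranked pairs the ranking survives in 121; in this class one reaction energy alone shifts no more than a difference changes: 0.3 kcal/mol against 0.3 kcal/mol in the median; the 0.5 kcal/mol reflects how the differences scatter, not how accurate either level is.

The rule holds exactly here: the difference is the same to the tenth at both settings; the ranking is the same both times: the cyclopropyl member lies lower at M06-2X/def2-TZVP and at ωB97M-V/def2-TZVP.

How often such an estimate holds was counted on some computed cases of the class; for further cases it may hold less often.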